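The bonds to be made in `CC(C)/[CH:3]=[S+:2]/[O-:6].C[C:8](C=O)=[CH2:5]>>CC(C)[C@H:3]1[S:2][O:6][C@@:8](C)(C=O)[CH2:5]1` are C3-C5 and O6-C8, and none has to be broken outright. Two bonds are drawn double on the left and single on the right: C3-S2 drops to a single bond, and in the same step C5-C8 drops to a single bond. S2-O6 is drawn as a single bond on both sides of the arrow, with a formal plus charge on S2 and a formal minus charge on O6 in the reactant, and with neither charge in the product. As drawn, from left to right, this step is a 1,3-dipolar cycloaddition of a sulfine (a thiocarbonyl oxide) to an alkene.

In the sulfine `CC(C)/[CH:3]=[S+:2]/[O-:6]`, S2 stands between C3 and O6, and the reacting unit runs C3, S2, O6. C3 bears one hydrogen and an isopropyl group. S2 carries no substituent beyond these two neighbours, and O6 is a terminal atom bonded to S2 alone.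

In the alkene `[CH2:5]=[C:8](C)C=O`, the two reacting carbons are unlike. C5 is a methylene end with two hydrogens. C8 bears a methyl group and an aldehyde group, so the carbonyl stands directly next to the reacting double bond. The aldehyde group takes no part in the bond changes as drawn and appears intact in the product.

The pairing in the drawn reaction is definite: C3 of the sulfine joins the methylene end C5, and O6 joins the substituted carbon C8. The product `CC(C)[C@@H:3]1[CH2:5][C@:8](C)(C=O)[O:6][S:2]1` is therefore a saturated ring of five atoms, which runs C3, S2, O6, C8, C5 and back to C3. In that ring, S2 and O6 remain neighbours, and C5 is a methylene group between C3 and C8. C3 keeps its hydrogen and its isopropyl group. C8 now carries O6, C5, the methyl group and the aldehyde group, and has no hydrogen. Both C3 and C8 are stereocentres in the product as drawn.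

At the saddle point of this step, the reacting atoms form a ring of five atoms, and the shape is endo, with the aldehyde carbonyl s-trans to the reacting C5-C8 double bond.

A bond's progress is the share made of its change in Wiberg bond order from end to end of the path; the energies, electronic, in the gas phase, at B3LYP-D3(BJ)/def2-SVP, count from the complex of the two partners. 10.8 kcal/mol up to the saddle point, -33.6 kcal/mol from end to end of the path. The saddle point has C3-C5 at 2.10 Å (bond order 0.45) and O6-C8 at 2.39 Å (bond order 0.19). On the mean the two forming bonds have come 32% of their way at the saddle point; the 299 steps of its class computed alike show a median of 37%, eight of ten between 33% and 39%: this step lies at the lower edge of that span, within a point of its end. Cut in two at their median reaction energy, -30.6 kcal/mol, these steps part so: the more downhill half has its saddle points at a median of 36%, the other half at 38%: in this class the bonds have come less far at the saddle points of the more downhill steps; this step is of the more downhill half. Three classes computed alike, in the order of their median reaction energies, each with that median and with the median of how far the bonds have come at its saddle points: 258 steps of the kind a 1,3-dipolar cycloaddition of an azomethine ylide to an alkene: -43.0 kcal/mol, 27%; this step's own class, 299 steps: -30.6 kcal/mol, 37%; 46 steps of the kind a 1,3-shift of a silyl group from nitrogen to oxygen: +9.2 kcal/mol, 51%. Within 4 points of the median of this step's class: there lie eight of ten or more of its steps, and so much a next step of the class has to allow for; less far the more downhill that next step is. A basis as small as def2-SVP describes oxidised sulfur poorly. On the same geometries the more reliable ωB97M-V/def2-TZVP gives this step a barrier of 19.8 kcal/mol and a reaction energy of -29.1 kcal/mol. At ωB97M-V/def2-TZVP the median reaction energy for this step's class would be about -27 kcal/mol in place of -30.6 kcal/mol. At ωB97M-V/def2-TZVP the median reaction energy for the 1,3-dipolar cycloaddition of an azomethine ylide to an alkene would be about -52 kcal/mol in place of -43.0 kcal/mol.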